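`C[c:8]1[n:2][n:7](C2CCCC2)[c:5](=O)[o:4]1`

Which bonds change in the step drawn here, and what barrier does that step have in two kinds of calculation? A methyl group sits on C8, a cyclopentyl group sits on N7, and C5 bears a carbonyl oxygen, as drawn in `C[c:8]1[n:2][n:7](C2CCCC2)[c:5](=O)[o:4]1>>C[C:8]#[N+:2][N-:7]C1CCCC1.O=[C:5]=[O:4]`. The step drawn here, read from left to right, is a loss of carbon dioxide from a 1,3,4-oxadiazol-2(3H)-one to a nitrile imine.

The reactant `C[c:8]1[n:2][n:7](C2CCCC2)[c:5](=O)[o:4]1` is a five-membered ring of C8, N2, N7, C5 and O4. Within it, C8 is joined to the methyl carbon, to N2 and to O4. N7 is joined to N2, to C5 and to one carbon of the cyclopentyl group. C5 is joined to N7, to O4 and to the carbonyl oxygen. The two nitrogen atoms are neighbours in the ring, and O4 stands between the ring carbons C8 and C5. The cyclopentyl group is a saturated ring of five carbons; neither it nor the methyl group appears among the bonds that change.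

Two bonds break: C8-O4 and N7-C5. They lie on either side of C5-O4, so the ring comes apart into two pieces, a chain of C8, N2 and N7, and the unit of C5 and O4. C5-O4 rises to a double bond, and in `O=[C:5]=[O:4]` C5 bears two double-bonded oxygen atoms, O4 and the former carbonyl oxygen. In `C[C:8]#[N+:2][N-:7]C1CCCC1`, C8-N2 is drawn as a triple bond, and C8 bears the methyl group. N2 carries a formal positive charge and stands between C8 and N7. N7 carries a formal negative charge and keeps the cyclopentyl group.

The geometries come from B3LYP-D3(BJ)/def2-SVP; the barriers, electronic energies in the gas phase, count from the reactant at its lowest located minimum. -2.9 kcal/mol: by so much this step's barrier moves from B3LYP-D3(BJ)/def2-SVP, 55.4 kcal/mol, to B3LYP-D3(BJ)/def2-TZVP, 52.5 kcal/mol. For that change the class's median is -2.6 kcal/mol over 54 steps computed alike; eight of ten lie between -3.3 kcal/mol and -2.5 kcal/mol; this step lies inside that span. Add the class's median to a barrier at B3LYP-D3(BJ)/def2-SVP: in eight of ten or more of these steps the sum lay within 0.7 kcal/mol of the barrier at B3LYP-D3(BJ)/def2-TZVP; on a next step of the class allow for as much. For this step the sum is 52.8 kcal/mol and the barrier at B3LYP-D3(BJ)/def2-TZVP 52.5 kcal/mol: 0.3 kcal/mol apart, within the allowance; taken as it is, the barrier at B3LYP-D3(BJ)/def2-SVP misses that at B3LYP-D3(BJ)/def2-TZVP by 2.9 kcal/mol; this step is itself among the 54 steps counted.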